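`N#Cc1ccc([C:4](=[O:8])[SiH3:9])cc1`

Look at what surrounds C4 in `N#Cc1ccc([C:4](=[O:8])[SiH3:9])cc1>>N#Cc1ccc([C:4][O:8][SiH3:9])cc1`. On the left you see C4 with three neighbours: O8 through a double bond, Si9 through a single bond, and a carbon of the benzene ring. What else sits near these atoms? Si9 carries three hydrogens and nothing beyond them, and O8 has C4 as its one neighbour. The benzene ring has two substituents, para to each other: the carbonyl carbon C4 and the cyano group.

The step drawn here, read from left to right, is a 1,2-shift of silicon from carbon to oxygen in an acylsilane.

Which bonds change, then, and between which atoms? All the change lies among C4, O8 and Si9. Si9-C4 breaks. Si9-O8 forms. C4-O8 drops to a single bond. What stays as it was? Read along the structures and you find the three hydrogens on Si9, the benzene ring, the cyano group and the bond that joins C4 to the ring, all drawn alike on both sides of the arrow.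

So what is new on the right? The new bond is the one from oxygen to silicon. O8 now bears two single bonds, one to C4 and one to Si9, and Si9 bears O8 and its three hydrogens. C4 now bears two bonds in all, the single bond to O8 and the bond to the ring. Both sides of the arrow hold the same atoms, and each structure is neutral as drawn.

On geometries from B3LYP-D3(BJ)/def2-SVP throughout: electronic energies in the gas phase, with barriers from the reactant at its lowest located minimum.

The barrier of this step: 29.3 kcal/mol at M06-2X/def2-TZVP; 29.2 kcal/mol at ωB97M-V/def2-TZVP; the move, -0.1 kcal/mol.

Among the 43 steps of its class computed alike the median move is -0.2 kcal/mol; between -0.5 kcal/mol and 0.0 kcal/mol lie eight of ten: this step lies inside that span.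

A small median move, -0.2 kcal/mol: what counts on a next step of this class computed alike is the allowance, 0.3 kcal/mol around the barrier at M06-2X/def2-TZVP with the median added: it held in eight of ten or more of these steps.

On this step itself 29.3 kcal/mol with the median added gives 29.1 kcal/mol, 0.1 kcal/mol from the 29.2 kcal/mol at ωB97M-V/def2-TZVP: within that allowance; with nothing added the two barriers lie 0.1 kcal/mol apart; this step is one of the 43 steps counted.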